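`Clc1cccc([C:2]2=[CH:6][CH2:9][CH2:1]2)c1`

The bonds at stake are C9-C1, which has to break, and C9-C6, C2-C1 and C6-C2, which have to change their order, in `Clc1cccc([C:2]2=[CH:6][CH2:9][CH2:1]2)c1>>Clc1cccc([C:2]([CH:6]=[CH2:9])=[CH2:1])c1`. As drawn, from left to right, this step is an electrocyclic ring opening of a cyclobutene.

The reactant is a four-membered carbon ring built from C1, C2, C6 and C9. Going round it, C2 is joined to C6, C6 to C9, C9 to C1, and C1 back to C2. The one double bond of the ring lies between C2 and C6, and the other three ring bonds are single. C2 carries the aryl group and no hydrogen, while C6 carries one hydrogen. C9 and C1 are both methylene carbons, bonded to each other on the side of the ring opposite the double bond, and they bear nothing but hydrogen. The aryl group is a benzene ring with a chlorine atom meta to the carbon attached to C2. Its carbon-chlorine bond and its link to the four-membered ring are drawn the same on both sides of the arrow.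

Between the two structures, C9-C1 breaks and the four-membered ring is lost. C9-C6 rises to a double bond, C2-C1 rises to a double bond, and C6-C2 drops to a single bond. Each reacting atom keeps the hydrogens it has in the reactant, and reactant and product are isomers. The product is an open-chain diene with two new double bonds, each ending in a methylene group: C1 on C2, which bears the aryl group, and C9 on C6, which bears its hydrogen.

Both barriers are electronic energies in the gas phase, counted from the reactant at its lowest located minimum, on geometries from B3LYP-D3(BJ)/def2-SVP. 35.5 kcal/mol at B3LYP-D3(BJ)/def2-SVP, 33.2 kcal/mol at B3LYP-D3(BJ)/def2-TZVP: this step's barrier moves by -2.3 kcal/mol between the two. The class's own record, 208 steps computed alike: a median move of -2.1 kcal/mol, eight of ten from -2.4 kcal/mol to -1.6 kcal/mol: this step lies inside that span. For a next step of this class computed alike: add the class's median to the barrier at B3LYP-D3(BJ)/def2-SVP and allow for 0.5 kcal/mol: so near the sum came to the barrier at B3LYP-D3(BJ)/def2-TZVP in eight of ten or more of these steps. Held against this step: the sum, 33.4 kcal/mol, lies 0.2 kcal/mol from the barrier at B3LYP-D3(BJ)/def2-TZVP, 33.2 kcal/mol: inside the allowance.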